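Problem. Methane adds through one of its carbon-hydrogen bonds to the two ends of a dihydroxy diene: `O[C:4](O)=[CH:3][CH:6]=[CH2:1].[CH4:2]>>O[C:4](O)(/[CH:3]=[CH:6]\[CH3:1])[CH3:2]`. How high is the barrier, and how long are the two forming bonds and the breaking bond at the transition state? On the convention of the answer: barriers are counted from the separate reactants, each as the data set optimised it on its own; unless something else is named they are given in electronic energy, in the gas phase, at B3LYP-D3/TZVP. The energies are the RGD1 data set's own, at B3LYP-D3/TZVP; the set assigned the saddle point to this reaction with a trained classifier and reports no path followed from it at a DFT level; bond orders and charges are ours, at B3LYP-D3(BJ)/def2-SVP on the data set's geometries.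

Solution. What has to be known at the beginning is which bonds change, and that can be read off the drawn structures. In the reactants H2 is bonded to C2 of methane, and the diene `[CH2:1]=[CH:6][CH:3]=[C:4](O)O` runs from C1 over C6 and C3 to C4, the carbon that bears the two hydroxyl groups. In the product the former H2 sits on C1 and the methyl carbon C2 sits on C4. So C1-H2 forms, C4-C2 forms and C2-H2 breaks. Within the chain C4-C3 drops to a single bond, C3-C6 rises to a double bond and C1-C6 drops to a single bond. Counting round gives C2, H2, C1, C6, C3 and C4, so the reacting atoms form a ring of six at the saddle point.

How high should such a barrier be? The forecaster reasoned that methane is a poor partner, because its carbon-hydrogen bond is strong and nonpolar. It reasoned that the methyl carbon would find no support from neighbours while it is partly unbonded. The forecaster thought that the hydroxyl groups would help the diene only a little. It expected the cost to be that of stretching the methane bond and bending the diene into a loop, so the barrier should be very high.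

For this case the calculation gives a 59.9 kcal/mol barrier in electronic energy at B3LYP-D3/TZVP in the gas phase (above the separate reactants, each as the data set optimised it on its own). On the height, then: the blind forecast of 68.0 kcal/mol for the barrier in electronic energy at B3LYP-D3/TZVP in the gas phase (above the separate reactants, each as the data set optimised it on its own) came out 8.1 kcal/mol too high.

What lies on the other side of the saddle point? The calculation gives a reaction energy of -15.2 kcal/mol in electronic energy at B3LYP-D3/TZVP in the gas phase (between the molecules of the two sides, each as the data set optimised it on its own). For the way back it gives a reverse barrier of 75.1 kcal/mol in electronic energy at B3LYP-D3/TZVP in the gas phase (above the product as the data set optimised it on its own).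

Where does H2 stand between its two carbons? The forecaster expected the hydrogen to be roughly in the middle of its transfer. It reasoned that methane would release the hydrogen reluctantly, so H2 should still be closer to the carbon it leaves.

The calculated saddle point has lengths of 1.27 Å for C1-H2 and 2.43 Å for C4-C2 and 1.59 Å for C2-H2 at the transition state. On the forming bond to hydrogen: the forecast of 1.50 Å for C1-H2 came out 0.23 Å too long. On the breaking one: the forecast of 1.40 Å for C2-H2 came out 0.19 Å too short.

Lengths of different kinds of bond are hard to set against each other, and a sceptic asks for a common measure. For what comes next, charges are IAO charges and bond orders are Wiberg bond orders in the IAO basis, at B3LYP-D3(BJ)/def2-SVP on the data set's geometries. On how far each has come: C2-H2 stands at 65% of its change in bond order at the transition state, and C1-H2 stands at 63% of its change in bond order. For the carbon-carbon bond, C4-C2 stands at 33% of its change in bond order. On the two forming bonds: at the transition state, C4-C2 is less advanced than C1-H2. What kind of transition state is this on the whole? By the calculation, the three forming and breaking bonds have made 54% of their change in bond order on average at the transition state, and this is a central transition state.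

In short: a barrier of 59.9 kcal/mol in electronic energy at B3LYP-D3/TZVP in the gas phase (above the separate reactants, each as the data set optimised it on its own); C1-H2 at 1.27 Å and C4-C2 at 2.43 Å and C2-H2 at 1.59 Å at the transition state.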